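`CS[C:1](=[S:3])[O:9][CH2:8][CH2:2]OC(C)=O`

Question: in the reaction below, which bonds change between which atoms, how far and which way is its barrier corrected, and what margin belongs to a further reaction of its class?

The structures as drawn carry a methylthio group on C1 and an acetoxy group on C2 in `CS[C:1](=[S:3])[O:9][CH2:8][CH2:2]OC(C)=O>>CS[C:1]([SH:3])=[O:9].CC(=O)O[CH:2]=[CH2:8]`. The step drawn here, read from left to right, is a Chugaev elimination.

The reactant `CS[C:1](=[S:3])[O:9][CH2:8][CH2:2]OC(C)=O` is a single open-chain molecule, and every atom in it is formally neutral. C1 is a thiocarbonyl carbon: it bears the methylthio group, a double bond to S3 and a single bond to O9. O9 has two single bonds, one to C1 and one to C8, a methylene carbon. C8 is joined to C2, and C2 bears the acetoxy group, the hydrogen H2 and a second hydrogen. Both C2 and C8 are saturated carbons as drawn. Along the chain, the reacting atoms run S3, C1, O9, C8, C2, H2, and nothing in the reactant joins S3 to H2.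

H2 passes from C2 to S3: the H2-C2 bond breaks and the H2-S3 bond forms. The C8-O9 bond breaks, and the molecule parts into two fragments. C2-C8 rises to a double bond. O9-C1 rises to a double bond, and C1-S3 drops to a single bond. At the saddle point the reacting atoms form a ring of six atoms. The methylthio group and the acetoxy group keep their own bonds throughout.

The products are `CS[C:1](=[O:9])[SH:3]`, where C1 now bears a double bond to O9 and a single bond to S3, which holds the former H2, and `[CH2:8]=[CH:2]OC(C)=O`, where a new double bond joins C2, with its acetoxy group and one hydrogen, to the terminal methylene carbon C8.

Counted from the reactant at its lowest located minimum; in this class one molecule passes through the saddle point; all at B3LYP-D3(BJ)/def2-SVP in the gas phase, the geometries and harmonic frequencies too. Added here is the change in zero-point energy, the energy that a molecule's vibrations keep even at absolute zero. This reaction's barrier: 42.7 kcal/mol in electronic energy, 37.9 kcal/mol with zero-point energy; the correction is -4.8 kcal/mol. Four in five of 109 counted reactions of the class show a correction from -5.2 kcal/mol to -3.6 kcal/mol, median -4.5 kcal/mol. A margin of 0.9 kcal/mol around the electronic barrier less 4.5 kcal/mol took in at least four in five of these reactions: keep it for a further reaction. For this reaction the median correction gives 38.2 kcal/mol, the computed barrier 37.9 kcal/mol: a gap of 0.3 kcal/mol, inside the margin.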